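Two bonds have to be made in `CO[c:5]1o[cH:6][cH:9][cH:7]1.C1COC([CH:2]=[O:3])O1>>CO[C@:5]12O[C@H:6]([CH:9]=[CH:7]1)[C@H:2](C1OCCO1)[O:3]2`: C6-C2 and C5-O3. Nothing is broken outright, but other bonds change their character on the way. C2-O3 drops to a single bond, C7-C5 and C6-C9 drop to single bonds, and C9-C7 rises to a double bond. C5 carries the methoxy group and the ring oxygen, and it ends up with three oxygens on it. C2 is the aldehyde carbon, and it keeps its dioxolane ring as drawn. The step drawn here, read from left to right, is a hetero-Diels-Alder reaction of a diene with a heterodienophile.

The structures of the saddle point and of the minima on both sides were optimised at B3LYP-D3(BJ)/def2-SVP, and every other level used here is a single point on those structures. At the saddle point the reacting atoms form a ring of six atoms, and the transition state is endo. Anyone planning this reaction needs to remember that a barrier is always a barrier at some level. How high is this one at each level, how far apart do the numbers stand, and which way does each shift go?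

To read the numbers: unless something else is named, barriers are counted from the separated molecules and given in electronic energy, in the gas phase, at B3LYP-D3(BJ)/def2-SVP. At the level of the geometry itself, the calculation gives a barrier that comes to 4.5 kcal/mol above the separated molecules, in electronic energy at B3LYP-D3(BJ)/def2-SVP in the gas phase. With the basis set changed, the step carries a barrier that comes to 3.8 kcal/mol above the separated molecules, in electronic energy at B3LYP-D3(BJ)/6-31G(d)//B3LYP-D3(BJ)/def2-SVP in the gas phase. Next comes a barrier that comes to 6.1 kcal/mol above the separated molecules, in electronic energy at PBE0-D3(BJ)/def2-TZVP//B3LYP-D3(BJ)/def2-SVP in the gas phase. The remaining level brings a barrier that comes to 10.2 kcal/mol above the separated molecules, in electronic energy at M06-2X/def2-TZVP//B3LYP-D3(BJ)/def2-SVP in the gas phase.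

Now the reaction energies: where does the product side stand against the two starting molecules? The level of the geometry gives a -6.8 kcal/mol reaction energy between the separate, relaxed molecules of the two sides, in electronic energy at B3LYP-D3(BJ)/def2-SVP in the gas phase. With the basis set changed, the calculation has a -8.2 kcal/mol reaction energy between the separate, relaxed molecules of the two sides, in electronic energy at B3LYP-D3(BJ)/6-31G(d)//B3LYP-D3(BJ)/def2-SVP in the gas phase. Next stands a -9.2 kcal/mol reaction energy between the separate, relaxed molecules of the two sides, in electronic energy at PBE0-D3(BJ)/def2-TZVP//B3LYP-D3(BJ)/def2-SVP in the gas phase. The remaining level brings a -7.7 kcal/mol reaction energy between the separate, relaxed molecules of the two sides, in electronic energy at M06-2X/def2-TZVP//B3LYP-D3(BJ)/def2-SVP in the gas phase.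

That leaves the shifts of the barrier against the geometry's own level, taken in the same order as before. Starting with the basis set, in electronic energy in the gas phase, the change from B3LYP-D3(BJ)/def2-SVP to B3LYP-D3(BJ)/6-31G(d)//B3LYP-D3(BJ)/def2-SVP moves the barrier, counted from the separated molecules, by 0.7 kcal/mol: the two values count as about the same. Next, in electronic energy in the gas phase, the change from B3LYP-D3(BJ)/def2-SVP to PBE0-D3(BJ)/def2-TZVP//B3LYP-D3(BJ)/def2-SVP raises the barrier, counted from the separated molecules, by 1.6 kcal/mol. And for the remaining level, in electronic energy in the gas phase, the change from B3LYP-D3(BJ)/def2-SVP to M06-2X/def2-TZVP//B3LYP-D3(BJ)/def2-SVP raises the barrier, counted from the separated molecules, by 5.7 kcal/mol.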